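Start with the reactant as drawn, `C[CH:5](C)[N+:4](N[O-:7])=[O:1]`, every bond still in its place. C5 is the central carbon of an isopropyl group: it carries two methyl groups and one hydrogen, and it is bonded to N4. N4 has a formal positive charge, a double bond to O1, and a single bond to a second nitrogen that bears a hydrogen. That second nitrogen in turn holds O7, which has a formal negative charge. From C5 the chain therefore reads C5, N4, the unlabelled nitrogen, O7.

The product is `C[CH:5](C)[O:7]N[N:4]=[O:1]`. Here the isopropyl group hangs on O7, and N4 keeps only O1 and the neighbouring nitrogen, with both formal charges gone. Reading one drawing against the other, C5-N4 breaks and C5-O7 forms. The whole isopropyl group moves from one end of a three-atom unit to the other end, inside a single molecule.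

That leaves several things open. Does the carbon let go of nitrogen and take hold of oxygen in one motion, or one after the other? Where along the way does the top of the hill lie? And how high is that hill?

Two conventions come before any number. For bonding, charges are IAO charges and bond orders are Wiberg bond orders in the IAO basis. For energies, unless something else is named, an energy here is an electronic energy at B3LYP-D3(BJ)/def2-SVP in the gas phase, and a barrier is counted from the minimum at the reactant end of the path.

Now walk the path from the reactant end, watching the two distances from C5, one to the nitrogen it leaves and one to the oxygen it is heading for. At the start of the walk, 1% into the stretch of the path in which the bonds change, the electronic energy at B3LYP-D3(BJ)/def2-SVP in the gas phase stands at 9.5 kcal/mol above the minimum at the reactant end of the path; C5-O7 is 2.62 Å long (bond order 0.03), C5-N4 is 1.62 Å long (0.81).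

The next thing to ask about is the sequence of the two events at C5. The calculation is clear on this: along the path C5-N4 changes before C5-O7. Each bond has its own marker on the way. For the departing bond, C5-N4 is half changed at 37% of the stretch of the path in which the bonds change. For the arriving bond, C5-O7 is half changed at 67% of that stretch.

Where does the summit lie with respect to these two markers? In the computed path, the transition state lies at 57% of that stretch. At that summit the migrating carbon sits between its two partners, and at the transition state, C5-N4 is further along than C5-O7.

How high is the summit? Following the path gives a barrier in electronic energy above the minimum at the reactant end of the path at B3LYP-D3(BJ)/def2-SVP in the gas phase that comes to 48.8 kcal/mol. A single-point energy on the same geometries yields a barrier in electronic energy above the minimum at the reactant end of the path at ωB97M-V/def2-TZVP//B3LYP-D3(BJ)/def2-SVP in the gas phase that comes to 50.5 kcal/mol.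

What remains is the far side of the hill, toward the product. The things to look at there are the same two distances from C5 as at the start, and the energy that goes with them. Close to the product end, 97% into the stretch of the path in which the bonds change, the electronic energy at B3LYP-D3(BJ)/def2-SVP in the gas phase stands at 22.5 kcal/mol above the minimum at the reactant end of the path; C5-O7 is 1.65 Å long (bond order 0.80), C5-N4 is 2.44 Å long (0.03).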